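Start with what sits on the reacting atoms in `O=[C:4]=[CH:9]Cl.COC(=O)OC[CH:7]=[O:5]>>COC(=O)OC[C@H:7]1[C@@H:9](Cl)[C:4](=O)[O:5]1`. The left-hand partner is a ketene. C4 is its central carbon, with a double bond to the ketene oxygen on one side and a double bond to C9 on the other. C9 carries one chlorine and one hydrogen, and the ketene has no other substituent. The right-hand partner is an aldehyde. C7 has a double bond to O5, one hydrogen and a methylene group. That methylene is joined through an oxygen to a methyl carbonate, so the carbonate group sits one carbon away from the aldehyde carbon and on none of the reacting atoms itself.

Now read the product, `COC(=O)OC[C@@H:7]1[O:5][C:4](=O)[C@@H:9]1Cl`. It holds a ring of four atoms: three carbons and one oxygen. Going round that ring, C4 keeps its outer oxygen as a carbonyl and is bonded to O5 and C9. C9 still holds its chlorine and its hydrogen, and it is now bonded to C7. C7 still holds its hydrogen and the methylene with the carbonate, and it is bonded to O5.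

Two bonds therefore have to form, and both are new links between the partners. C9-C7 forms, carbon to carbon, joining the chlorine-bearing end of the ketene to the aldehyde carbon. C4-O5 forms, carbon to oxygen, joining the central ketene carbon to the aldehyde oxygen. C9-C4 drops to a single bond, and C7-O5 drops to a single bond. The carbonate group keeps all its bonds, and the chlorine stays on C9. The result is a lactone, with C4 as its carbonyl carbon and O5 as its ring oxygen. C7 and C9 each end up with four different groups, and the product is drawn with a set configuration at both. What does this step cost?

Energies are electronic, at B3LYP-D3(BJ)/def2-SVP; the barrier is counted from the complex of the two partners; each number in a solvent rests on single points at the gas-phase geometries and is set against the gas phase; 0.5 kcal/mol or less counts as about the same. The calculation finds a barrier of 20.8 kcal/mol in the gas phase. For acetonitrile, the conductor-like model lowers the barrier by 0.4 kcal/mol; SMD lowers it by 1.0 kcal/mol: the first counts as about the same as in the gas phase. For toluene, the conductor-like model lowers the barrier by 0.2 kcal/mol; SMD lowers it by 0.5 kcal/mol: both count as about the same as in the gas phase. Acetonitrile and toluene leave the barrier about where the other does, 0.2 kcal/mol apart, both in the conductor-like model. Charges are IAO charges. The labelled atoms are C4, the central ketene carbon; C9, the ketene carbon bearing chlorine; C7, the aldehyde carbon; and O5, the aldehyde oxygen; at them C9-C7 and C4-O5 form, and C9-C4 and C7-O5 each drop to a single bond. The labelled atoms bear about as much charge, whatever its sign, at the transition state as at the reactant end of the path. Of every 100 steps computed alike whose labelled atoms bear about as much charge, signs aside, at the transition state, acetonitrile in the conductor-like model lowers the barrier in 51, leaves it about the same in 33 and raises it in 16: this step is one of the 33 with about the same barrier; in SMD acetonitrile lowers this step's barrier.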